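`C[C:8]1=[CH:4][C@@:11]2(CO)[N:6]=[N:7][C@@H:5]1[N:10]=[N:1]2>>C[c:8]1[cH:5][n:7][n:6][c:11](CO)[cH:4]1.[N:10]#[N:1]`

`COC1=[CH:4][C@:11]2(CO)[N:6]=[N:7][C@H:5]1[N:10]=[N:1]2>>COc1[cH:5][n:7][n:6][c:11](CO)[cH:4]1.[N:10]#[N:1]`

One class holds both reactions shown: taken from left to right as drawn, either one is a retro-Diels-Alder loss of dinitrogen from the bicyclic adduct of an azine and an alkyne.

The methyl member carries a methyl group on C8 where the methoxy member carries a methoxy group, and this is the single change between the two structures. On the left-hand side of each reaction stands one bicyclic molecule: C11 and C5 are its bridgeheads, and three two-atom bridges join them, namely C4 and C8, N6 and N7, N1 and N10. On the right-hand side stand two molecules: a six-membered ring of C11, C4, C8, C5, N7 and N6, and dinitrogen, made of N1 and N10.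

Two bonds are gone on the right-hand side, C11-N1 and N10-C5, which tied the N1-N10 bridge to the bridgeheads. No pair of atoms is newly joined. N1-N10, double on the left, rises to a triple bond. In the ring, C11-N6, C5-N7, C5-C8 and C11-C4 gain double-bond character, and N7-N6 and C4-C8 lose it.

The changed group stands on C8 on both sides. C8 is an end of neither broken bond: it is next to C5, which loses N10, and two bonds from C11 by way of C4. On the right-hand side, C5 and C4 are the ring neighbours of C8.

The four numbers rest on the structures optimised at B3LYP-D3(BJ)/def2-SVP, on which the harmonic frequencies are computed at the same level; both reaction energies are defined alike: the difference between the separate, relaxed molecules of the two sides, with the left-hand side subtracted; only the kind of energy changes; level and medium stay B3LYP-D3(BJ)/def2-SVP and the gas phase; which member has the lower, that is the more negative, reaction energy is said only for differences above 1.0 kcal/mol; zero-point correction means adding, for each molecule, the energy that its harmonic vibrations keep at absolute zero.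

Taken in electronic energy, the reaction energy is -58.4 kcal/mol in the methyl member's case and -62.6 kcal/mol in the methoxy member's, so that the methoxy member lies 4.2 kcal/mol lower.

In the zero-point-corrected energy, -60.9 kcal/mol is computed as the reaction energy of the methyl member, -65.1 kcal/mol as that of the methoxy member: a difference of 4.2 kcal/mol, and the methoxy member lies lower.

Subtracting the methyl member's reaction energy from the methoxy member's gives the energy of a formal exchange: the methoxy member's reaction forwards, the methyl member's backwards.

Between electronic energy and the zero-point-corrected energy the shifts in reaction energy are -2.5 kcal/mol for the methyl member, -2.5 kcal/mol for the methoxy member; the difference is -4.2 kcal/mol both times: unchanged to the tenth.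

For 53 counted pairs from 42 reactions of the class, by size, reaction energies shift by 2.4 kcal/mol in the median and differences change by 0.1 kcal/mol; eight in ten differences change by no more than 0.2 kcal/mol; ranking is possible in electronic energy for 30 pairs: in the zero-point-corrected energy the ranking comes out the same in 29, opposite in none, too close to call in 1; this pair was itself counted for the class.

For a pair of the class that was not counted, the difference in the zero-point-corrected energy can be put equal to the one in electronic energy, a rule that is off by 0.2 kcal/mol or less eight times out of ten; the lower member stays the lower in 29 of 30 pairs that can be ranked; one reaction energy alone shifts by 2.4 kcal/mol in the median, at least double the 0.1 kcal/mol of a difference; the counts compare one setting with the other and give no verdict on the harmonic treatment.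

The rule holds exactly here: the difference is the same to the tenth at both settings; in electronic energy as in the zero-point-corrected energy, the lower reaction energy belongs to the methoxy member.

How often such an estimate holds was counted on some computed cases of the class; for further cases it may hold less often.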